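Both reactions start from the same partner, `[BH3-:6][NH2+:5]C1CC1`, with a cyclopropyl ring on N5, and both pass its two hydrogens onto a carbon-nitrogen double bond. Drawn with labels, the methoxymethyl member runs `C1CC1[NH2+:5][BH3-:6].COC[N:9]=[CH2:4]>>C1CC1[NH:5][BH2:6].COC[NH:9][CH3:4]`. The 2-fluorophenyl member runs `C1CC1[NH2+:5][BH3-:6].Fc1ccccc1[N:9]=[CH2:4]>>C1CC1[NH:5][BH2:6].Fc1ccccc1[NH:9][CH3:4]`. In each, H5-N9 and H6-C4 form, while H5-N5 and B6-H6 break.

What differs is the group on N9: methoxymethyl in `[CH2:4]=[N:9]COC`, 2-fluorophenyl in `[CH2:4]=[N:9]c1ccccc1F`. N9 gains a bond to the former H5, and the group therefore sits on a reacting atom. Two things have to be known before anything can be said about this change. Does the group on N9 alter the barrier at all? And if it does, which of the four bonds stand differently in the two transition states?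

Before any energy, a convention: unless the sentence names something else, read every energy as electronic energy at ωB97M-V/def2-TZVP on geometries from B3LYP-D3(BJ)/def2-SVP in the gas phase and every barrier as measured from the separated molecules. In the calculation, from the 2-fluorophenyl member to the methoxymethyl member the barrier in electronic energy above the separated molecules at ωB97M-V/def2-TZVP//B3LYP-D3(BJ)/def2-SVP in the gas phase goes up by 4.3 kcal/mol, from 5.9 kcal/mol to 10.2 kcal/mol.

That settles the first question and leaves the second open. To judge the state of each bond at the saddle point, a measure is needed: the bond orders are of Wiberg's kind, in the IAO basis, at B3LYP-D3(BJ)/def2-SVP.

The inquiry starts at the changed atom. How far has H5-N9 come? The share of its change in bond order that H5-N9 has made at the transition state of the 2-fluorophenyl member, 23%, is smaller than that at the transition state of the methoxymethyl member, 34%.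

The same hydrogen is leaving N5. How far has H5-N5 gone? The share of its change in bond order that H5-N5 has made at the transition state of the methoxymethyl member, 35%, is larger than that at the transition state of the 2-fluorophenyl member, 23%.

Are these two bonds even with each other within each member? At the transition state of the methoxymethyl member, H5-N5 and H5-N9 are about equally far along, and H5-N5 and H5-N9 are about equally far along at the transition state of the 2-fluorophenyl member.

Then there is H6, on its way from B6 to C4. Do its two bonds keep pace with each other? At the transition state of the methoxymethyl member, B6-H6 and H6-C4 are about equally far along, and B6-H6 and H6-C4 are about equally far along at the transition state of the 2-fluorophenyl member. Set side by side, the two members are about the same in the mean share of their change in bond order that the four forming and breaking bonds have made, the share of its change in bond order that H6-C4 has made and the share of its change in bond order that B6-H6 has made, all at the transition state. Across the two hydrogens, H6-C4 is further along than H5-N9 at the transition state of the 2-fluorophenyl member, and B6-H6 is further along than H5-N5 at the transition state of the 2-fluorophenyl member.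

How evenly do the four bonds change in each member? The synchronicity at the transition state of the methoxymethyl member, 0.93, is larger than that at the transition state of the 2-fluorophenyl member, 0.78. And where on the path does the saddle point lie? The transition state is early in both members.

Where does each step end? The reaction energy in electronic energy between the separate, relaxed molecules of the two sides at ωB97M-V/def2-TZVP//B3LYP-D3(BJ)/def2-SVP in the gas phase for the methoxymethyl member, -31.7 kcal/mol, is higher than that for the 2-fluorophenyl member, -35.9 kcal/mol.

One check on the two barriers remains: the barrier in electronic energy above the separated molecules at B3LYP-D3(BJ)/def2-SVP in the gas phase for the 2-fluorophenyl member, -3.4 kcal/mol, is lower than that for the methoxymethyl member, 2.1 kcal/mol.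

Does the share made by H5-N9 go along with the barrier in this pair?

In this pair the lower barrier in electronic energy above the separated molecules at ωB97M-V/def2-TZVP//B3LYP-D3(BJ)/def2-SVP in the gas phase goes with the smaller share of its change in bond order that H5-N9 has made at the transition state.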